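`[CoH:1]<-1(<-[C-]#[O+])(<-[C-]#[O+])(<-[CH2:4]=[CH:5]1CCC[C@]1(N2[C@@](O2)(c2ccccc2)CC1)C(=O)OCC)<-[C-:3]#[O+]`

Start with what stays put: the oxaziridine fused to a pyrrolidine ring, its phenyl group and the ethyl ester sit at the far end of the chain on C5 on both sides of the step.

Here is the cobalt hydride alkene complex and its alkyl product: `[CoH:1]<-1(<-[C-]#[O+])(<-[C-]#[O+])(<-[CH2:4]=[CH:5]1CCC[C@]1(N2[C@@](O2)(c2ccccc2)CC1)C(=O)OCC)<-[C-:3]#[O+]>>[Co:1](<-[C-:3]#[O+])(<-[C-]#[O+])([C@@H:5]([CH3:4])CCC[C@@]1(CC[C@]2(c3ccccc3)N1O2)C(=O)OCC)<-[C-]#[O+]`

As drawn, the step is an insertion of an alkene into a cobalt-hydrogen bond that gives the branched alkyl. The ligands on Co1 at the start include three carbon monoxide ligands. Co1 also holds the hydride H1 and the alkene side-on through C4 and C5. On the product side, Co1 carries C5 as a secondary alkyl, and C4 has become a methyl group. C4-H1 forms, and Co1-H1 and Co1-C4 pass into an agostic contact. The origin of both energies and geometries is OrbMol v2 (a neural network potential); OrbMol v2 was fitted to ωB97M-V/def2-TZVPD, and a small network taught at this level on like steps corrected energies and geometries alike. All three points were computed with paired spins, as a singlet.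

The forecaster had the structures, the type of step, the method and a remark on the start, but no number. The forecaster read the hydride as axial, with the alkene roughly equatorial and out of line with the cobalt-hydrogen bond, and it judged that the alkene had to turn about its bond to the metal first. It reasoned that strong back-donation into the carbonyls and the alkene made this turn cost real energy, and that the cost fed straight into the barrier, counted from the unrotated minimum. It expected the hydrogen transfer itself to be easy, given the nondirectional orbital on hydrogen and a fairly weak cobalt-hydrogen bond. It also noted that keeping the metal on substituted C5 pushed the bulky ring-bearing chain, with its quaternary ester centre, against the carbonyls, which it took to raise the saddle a little. For the product, it pictured an unsaturated secondary alkyl, perhaps helped by an agostic contact from a neighbouring carbon-hydrogen bond, and it weighed the new sigma bonds against the open site and the crowding to call the step mildly downhill. Finally, the forecaster predicted a fairly early, hydride-like saddle with H1 bridging, the cobalt-hydrogen bond stretched only a little and the new carbon-hydrogen contact still long.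

Now it is the calculation's turn. The scale is gas-phase electronic energy, from the starting minimum. The step climbs over an 8.7 kcal/mol barrier. The path was followed from one initial conformer. The end lies 2.7 kcal/mol below the start. That same saddle point gives a barrier of 11.4 kcal/mol for the way back. Time to score the energies. The guess for the barrier, 11.0 kcal/mol, lay 2.3 kcal/mol too high. For end minus start the guess stood at -4.0 kcal/mol, 1.3 kcal/mol too low. Zero-point energy is not part of the electronic energies, and a hydrogen moves in this step.

On to the geometry, starting with the bond that forms. At the saddle point C4-H1 is 1.69 Å, after the step 1.17 Å. For C4-H1 at the transition state the forecast was 1.70 Å, 0.01 Å too long. The hydride comes next. Co1-H1 is 1.47 Å before the step, 1.48 Å at the transition state and 1.74 Å after the step. On Co1-H1 at the saddle point the forecaster offered 1.53 Å, which is 0.05 Å too long. Then come the carbons of the alkene. At the saddle point Co1-C4 is 2.12 Å; it is 2.08 Å before the step and 2.20 Å after the step. Co1-C5 is 2.09 Å in the transition structure and 1.97 Å after the step. C5-C4 stands at 1.40 Å in the transition structure, against 1.39 Å before the step and 1.50 Å after the step. At the transition state the angle Co1-H1-C4 comes to 83°.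

Now look at how the ligands are arranged on the metal. The alkene starts turned across the bond from Co1 to H1 and has not fully lined up at the saddle point. On Co1, C3 starts opposite H1, and at the end it stands beside H1. Co1-C3 passes from 1.84 Å through 1.80 Å at the saddle point to 1.77 Å. At the end H1 and C4 are held by Co1 in an agostic contact, which the drawing leaves out.

Last, a note for revision. One arrangement of the ligands was computed. No other reactive group of the molecule was tried. Keep this point in view too. The earlier and later steps of the cycle were left out.

The calculation did not choose which carbon ends on cobalt; the drawing set it.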